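Two bonds have to be made in `CC(C)(C)[CH:2]=[N+:1]=[N-:5].N#CC[C:7]#[CH:9]>>CC(C)(C)[C@@H:2]1[N:1]=[N:5][CH:9]=[C:7]1CC#N`: C2-C7 and N5-C9. No pair of atoms drawn as bonded on the left comes apart on the right, so nothing is broken outright; what is given up lies in the multiple bonds. C2-N1 drops to a single bond. C7-C9 is drawn as a triple bond on the left and as a double bond on the right. N1-N5 is drawn as a double bond on both sides, but N1 carries a formal positive charge and N5 a formal negative charge on the left, and both are neutral on the right.

As drawn, from left to right, this step is a 1,3-dipolar cycloaddition of a diazo compound to an alkyne.

The atoms can be placed from the drawing. C2 is the carbon of the diazo group in `CC(C)(C)[CH:2]=[N+:1]=[N-:5]`; it bears the tert-butyl group and one hydrogen. N1 stands between C2 and N5, and N5 is the terminal nitrogen of that group. In `[CH:9]#[C:7]CC#N`, C9 is the terminal alkyne carbon with its hydrogen, and C7 is the inner alkyne carbon, bonded to the methylene that carries the cyano group. The ring of the product runs C2, N1, N5, C9, C7 and closes on C2; it has five members, with the tert-butyl group on C2 and the cyanomethyl group on C7.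

Unless something else is named, an energy here is an electronic energy at B3LYP-D3(BJ)/def2-SVP in the gas phase, and a barrier is counted from the complex of the two partners. The bond orders are of Wiberg's kind, in the IAO basis. The atom pairs to watch are C2, C7 and N5, C9. In the calculation, the point at 3% of the stretch of the path in which the bonds change has an electronic energy at B3LYP-D3(BJ)/def2-SVP in the gas phase of 8.5 kcal/mol above the complex of the two partners, with 2.68 Å for C2-C7 (bond order 0.07), 2.59 Å for N5-C9 (0.06). The path has a single stage.

Where does the transition state lie? 34% of the stretch of the path in which the bonds change lies before the transition state. How high is it? The computed saddle point stands at a barrier of 15.9 kcal/mol above the complex of the two partners, in electronic energy at B3LYP-D3(BJ)/def2-SVP in the gas phase. Beside it stands a barrier of 17.9 kcal/mol above the complex of the two partners, in electronic energy at ωB97M-V/def2-TZVP//B3LYP-D3(BJ)/def2-SVP in the gas phase. How far have the two forming bonds come at that saddle point? At the transition state the two forming bonds stand, on average, at 27% of their change in bond order; under 40% counts as early and over 60% as late, so it is early; the per cent of the stretch measures something else, the place on the way.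

The pairs C2, C7 and N5, C9 now come back into view. Along the computed path, the point at 98% of the stretch of the path in which the bonds change has an electronic energy at B3LYP-D3(BJ)/def2-SVP in the gas phase of 40.9 kcal/mol below the complex of the two partners, with 1.60 Å for C2-C7 (bond order 0.97), 1.54 Å for N5-C9 (1.01). At 98% of that stretch the path is not yet at its end: the energy there lies 10.4 kcal/mol above the minimum at the product end of the path. The calculation gives a -51.3 kcal/mol reaction energy between the minima at the two ends of the path, in electronic energy at B3LYP-D3(BJ)/def2-SVP in the gas phase.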